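Which bonds have to be made and broken in `C[C:6](C)([CH2:5]CC#N)[N+:1](C)(C)[O-:8]>>C[C:6](C)=[CH:5]CC#N.C[N:1](C)[OH:8]`?

As drawn, from left to right, this step is a Cope elimination.

H5-O8 forms, while H5-C5 and C6-N1 break. C5-C6 rises to a double bond.

What is the reactant? It is an amine oxide: N1 carries a formal positive charge and is bonded to O8, which carries a formal negative charge, to two methyl groups and to C6. C6 bears two methyl groups of its own and C5. C5 holds H5 and one further hydrogen, and it is joined to a methylene group that carries the cyano group.

What comes out of the step? Two neutral molecules. One is the alkene `C[C:6](C)=[CH:5]CC#N`, with two methyl groups on C6, and on C5 one hydrogen and the methylene group with its cyano group. The other is dimethylhydroxylamine, `C[N:1](C)[OH:8]`, in which O8 holds the former H5 and N1 holds two methyl groups, with no formal charge left on either atom.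

Every structure stays as optimised in the gas phase; a solvent model changes the energy alone; the barriers told here are electronic energies, all at B3LYP-D3(BJ)/def2-SVP; barriers are heights above the reactant at its lowest located minimum. In a conductor-like polarizable continuum model of acetonitrile this step's barrier is 19.7 kcal/mol; in the SMD (solvation model based on density) continuum model of acetonitrile it is 18.9 kcal/mol, a shift of -0.8 kcal/mol with the change of model. Taking the 77 counted steps of the class together, the shift of the barrier has -1.2 kcal/mol as its median and -1.6 kcal/mol to -0.8 kcal/mol as the span of eight in ten; this step is one of the counted; it lies at the upper edge of that span. When a further step of the class is taken up, take 1.2 kcal/mol off the value in the conductor-like model of acetonitrile, and the result estimates that step's barrier in the SMD model of acetonitrile, the margin being 0.4 kcal/mol, the span's greatest distance from the median; the margin is as wide as the shift scatters in the class and says nothing of a model's accuracy. For the step at hand, 19.7 kcal/mol less 1.2 kcal/mol gives 18.5 kcal/mol, and the calculation in the SMD model of acetonitrile has 18.9 kcal/mol, so that 0.4 kcal/mol lies between the two, inside the margin; the barrier in the conductor-like model of acetonitrile, left as it is, lies 0.8 kcal/mol from the value computed in the SMD model of acetonitrile. On the same geometries the more reliable ωB97M-V/def2-TZVP puts this step's gas-phase barrier 10.2 kcal/mol higher than B3LYP-D3(BJ)/def2-SVP does.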